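`[CH3:1][OH:9].COc1ccccc1C[CH:3]=[O:6]>>[CH2:1]=[O:9].COc1ccccc1C[CH2:3][OH:6]`

`[CH3:1][OH:9].N#Cc1ccc(C[CH:3]=[O:6])cc1>>[CH2:1]=[O:9].N#Cc1ccc(C[CH2:3][OH:6])cc1`

Each of the two reactions drawn here, read from left to right, is an uncatalysed transfer of two hydrogens from an alcohol to a carbonyl group.

The single change between the two structures is the aryl ring of the aldehyde: the 2-methoxyphenyl member carries a 2-methoxyphenyl group where the 4-cyanophenyl member carries a 4-cyanophenyl group. In each aldehyde, the carbonyl carbon C3 bears one hydrogen, is doubly bonded to O6 and is joined to a methylene carbon that holds the ring. The partner in both members is methanol, in which C1 bears H1 and is bonded to O9, and O9 bears H9. The bond changes are the same in both members: H1-C1 breaks and H1-C3 forms, while O9-H9 breaks and H9-O6 forms. C3-O6 drops to a single bond, and C1-O9 rises to a double bond. The changed group stands further off than the neighbours of the reacting atoms, with the methylene carbon between the ring and C3. The methoxy group sits ortho to the ring carbon that bears this methylene carbon, and the cyano group sits para to it. The products are formaldehyde, from C1 and O9, and a primary alcohol that keeps the ring of its member.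

The zero of both barriers is the separated molecules; the geometries come from the gas phase for both media; all barriers here are electronic energies from one level, B3LYP-D3(BJ)/def2-SVP; at 1.0 kcal/mol or less a gap counts as too close to call. In the gas phase, the 2-methoxyphenyl member has a barrier of 20.8 kcal/mol and the 4-cyanophenyl member one of 19.7 kcal/mol; between the two lies a gap of 1.1 kcal/mol, the 4-cyanophenyl member being the lower. The barriers in a conductor-like polarizable continuum model of toluene are 22.3 kcal/mol for the 2-methoxyphenyl member and 21.5 kcal/mol for the 4-cyanophenyl member, a gap of 0.8 kcal/mol: too close to call. The 2-methoxyphenyl member's barrier moves by +1.5 kcal/mol from the gas phase to the conductor-like model of toluene, the 4-cyanophenyl member's by +1.8 kcal/mol; the 4-cyanophenyl member's barrier less the 2-methoxyphenyl member's makes a gap of -1.1 kcal/mol before the change and of -0.8 kcal/mol after, a move of 0.3 kcal/mol. With 250 pairs of 226 reactions of this class counted, by size, the median move is 1.4 kcal/mol for a barrier and 0.2 kcal/mol for a gap, and eight gaps of ten move by 0.5 kcal/mol or less; of the 136 pairs whose gap is called in the gas phase, the order in the conductor-like model of toluene is the same in 121, the reverse in none and too close to call in 15; this pair is among those counted. With a further pair of the class in view, the gap in the gas phase stands for the gap in the conductor-like model of toluene, give or take 0.5 kcal/mol in eight cases of ten; a single barrier is another matter: its median move, 1.4 kcal/mol, is at least twice the gap's, 0.2 kcal/mol; how true the continuum model is lies outside these numbers. With 0.3 kcal/mol, the move of this pair's gap lies within the allowance of 0.5 kcal/mol; the order of the two is called in the gas phase and too close to call in the conductor-like model of toluene.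

How often such an estimate holds was counted on some computed cases of the class; for further cases it may hold less often.

With the geometries unchanged, a better level, ωB97M-V/def2-TZVP, gives gas-phase barriers of 30.0 kcal/mol for the 2-methoxyphenyl member and 29.3 kcal/mol for the 4-cyanophenyl member.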